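The bonds to make and break can be read off `O=[C:8]([N:2]=[N+:7]=[N-:3])[c:4]1cccc(F)c1>>[N:3]#[N:7].O=[C:8]=[N:2][c:4]1cccc(F)c1`: C4-N2 forms, C4-C8 breaks and N2-N7 breaks. The step drawn here, read from left to right, is a Curtius rearrangement.

Take the starting molecule piece by piece, the way you would check a substrate drawing. It holds one six-membered benzene ring with two substituents. C4 is the ring carbon that holds the carbonyl group. The other substituent is a fluorine, which stands meta to C4, and the two ring positions next to C4 carry hydrogen. C8 is the carbonyl carbon: it carries a double-bonded oxygen, and its two other bonds go to C4 and to N2. N2 opens a chain of three nitrogens, N2, N7 and N3, which makes the molecule an acyl azide. N2 carries no hydrogen. N7, in the middle of the chain, carries the formal positive charge, and N3, at its end, the formal negative charge.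

On the right of the arrow there are two molecules, and both are neutral as drawn. One is dinitrogen, made of N3 and N7. N7-N3, a double bond as drawn on the left, is a triple bond on the right. The other is an isocyanate. In it C8 keeps its oxygen, C8-N2 rises to a double bond, and N2 holds the fluorinated ring through the new bond C4-N2.

In plain terms, the ring walks from carbon to nitrogen while the nitrogen lets go of the rest of the azide chain, all in the same step. Count the neighbours to keep track. C4 has C8 as its outside neighbour on the left and N2 on the right, and it stays in the ring. C8 has three neighbours on the left and two on the right. N2 has two neighbours on both sides: C8 and N7 on the left, C8 and C4 on the right. N7 goes from two neighbours to one. The fluorine and the carbonyl oxygen keep their bonds as drawn.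

How far a bond has come means the share that it has made of its change in Wiberg bond order between the path's two ends; energies are electronic, at B3LYP-D3(BJ)/def2-SVP, in the gas phase, counted from the minimum at the reactant end of the path. The step has a barrier of 41.1 kcal/mol and a reaction energy of -46.6 kcal/mol. The saddle point has C4-N2 at 2.12 Å (bond order 0.18), C4-C8 at 1.56 Å (bond order 0.80) and N2-N7 at 1.77 Å (bond order 0.51). There the three forming and breaking bonds have come 34% of their way on the mean; in its class, 165 steps computed alike, the median is 35% and eight of ten lie between 33% and 36%: this step lies at the lower edge of that span, within a point of its end. These steps split at their median reaction energy, -47.7 kcal/mol: the more downhill half has its saddle points at a median of 35%, the other half at 35%: within a point of each other: in this class the two halves do not part; this step is of the less downhill half. Beside two other classes computed alike, from the most downhill on, each with its median reaction energy and the median of how far the bonds have come at its saddle points: this step's own class, 165 steps: -47.7 kcal/mol, 35%; 209 steps of the kind a four-electron ring opening of a 2H-oxete: -27.6 kcal/mol, 48%; 210 steps of the kind an electrocyclic ring opening of a cyclobutene: -9.5 kcal/mol, 45%. Eight of ten or more of the steps of this step's class keep within 2 points of its median; allow for as much on a next step of the class. With the geometries unchanged, a better level, ωB97M-V/def2-TZVP, gives this step a barrier of 31.9 kcal/mol. For steps of this kind ωB97M-V/def2-TZVP puts the reaction energy about 8 kcal/mol lower than B3LYP-D3(BJ)/def2-SVP does, which would make it about -55 kcal/mol for this step. At ωB97M-V/def2-TZVP the median reaction energy for this step's class would be about -56 kcal/mol in place of -47.7 kcal/mol.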